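I read the drawing before anything else: `CCc1cc(C(=O)n2cccc2)cc(C#N)[c:1]1[O-:9].C[CH2:8][Br:4]>>CCc1cc(C(=O)n2cccc2)cc(C#N)[c:1]1[O:9][CH2:8]C.[Br-:4]`. O9 carries the formal negative charge and sits on ring carbon C1. One ring neighbour of C1 bears an ethyl group, and the other bears a cyano group. Across the ring from C1 stands a carbonyl group, whose carbon is bonded to the nitrogen of a five-membered ring. C8 is a methylene carbon with a methyl group and Br4 on it. As drawn, O9-C8 forms and C8-Br4 breaks. In the product, O9 carries an ethyl group and Br4 stands alone as an anion.

The reaction is a halide displacement at carbon by an aryloxide.

Now I ask what one saddle point gives me. How high is it? In which kind of energy do I quote it? From where do I count it? I need a convention before I can answer.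

The measure is electronic energy in the gas phase, the zero the separated molecules, where nothing else is named. Geometries and energies come from OrbMol v2, a neural network potential.

I begin with the bare electronic number. The step carries a 12.7 kcal/mol barrier, in electronic energy, above the separated molecules. Only one starting conformer was followed.

Next I change the kind of energy. I must be clear about the low modes here. Treating them after Grimme gives each vibration an entropy between that of a harmonic oscillator and that of a free rotor, nearer the rotor the softer the vibration, while zero-point energy and enthalpy stay harmonic. Free energy (298 K, 1 atm, low modes after Grimme) in place of electronic energy raises the barrier, counted from the separated molecules, by 12.8 kcal/mol. Most of that rise is the price of joining two freely moving molecules into one. The step now stands at a 25.5 kcal/mol barrier, in free energy, above the separated molecules.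

I turn to the zero. Two partners offer me two of them, so I go back to electronic energy and compare. Counted from the complex of the two partners the barrier in electronic energy is 9.6 kcal/mol higher than counted from the separated molecules. The step then carries a 22.3 kcal/mol barrier, in electronic energy, above the complex of the two partners.

I change the kind of energy once again, and the same saddle point stands at a 23.6 kcal/mol barrier, in free energy, above the complex of the two partners. The potential was trained to reproduce ωB97M-V/def2-TZVPD.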